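`C[CH:6]([C:9]#N)[C:7](N)=[O:2]`

Let us start with the ring in which the bonds change: at the saddle point the reacting atoms C6, C7, O2 and C9 form a ring of four atoms. We draw the reactant as `C[CH:6]([C:9]#N)[C:7](N)=[O:2]`. C6 carries a methyl group, the cyano carbon C9 and the amide carbon C7, and C7 is double-bonded to O2. The product is `C/[CH:6]=[C:7](/N)[O:2][C:9]#N`. Reading one drawing against the other, the cyano group leaves carbon and ends up on oxygen. C6-C9 breaks. C9-O2 forms. C6-C7 rises to a double bond, and C7-O2 drops to a single bond. The nitrogen of the amide and the nitrogen of the cyano group keep their neighbours throughout.

The saddle point and the minima on both sides of it were optimised at B3LYP-D3(BJ)/def2-SVP in the gas phase; every other level we write down today is a single point on those structures.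

What is open, then? How high is the barrier for this cyano shift? And how much of that number belongs to the level at which we happen to ask?

Before any energy goes on the board, our convention: unless something else is named, an energy here is an electronic energy at B3LYP-D3(BJ)/def2-SVP in the gas phase, and a barrier is counted from the minimum at the reactant end of the path.

We take the shifts ahead of the barriers, one level at a time. With the dispersion term as our opening entry, at B3LYP-D3(BJ)/def2-SVP, in electronic energy, the D3(BJ) dispersion term moves the barrier, counted from the minimum at the reactant end of the path, by 0.6 kcal/mol, which counts as about the same. Then we change both the functional and the basis set, and in electronic energy in the gas phase, the change from B3LYP-D3(BJ)/def2-SVP to M06-2X/def2-TZVP//B3LYP-D3(BJ)/def2-SVP raises the barrier, counted from the minimum at the reactant end of the path, by 1.8 kcal/mol.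

Now the barriers themselves, written side by side under the drawing of the four-atom ring: keeping the structures of the saddle point and of the minima on both sides as B3LYP-D3(BJ)/def2-SVP gave them, the barrier in electronic energy above the minimum at the reactant end of the path in the gas phase is 87.1 kcal/mol at B3LYP-D3(BJ)/def2-SVP, 86.5 kcal/mol at B3LYP/def2-SVP and 88.9 kcal/mol at M06-2X/def2-TZVP.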